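Before you ask what happens, read the drawing with me and note which groups sit on or next to the reacting atoms: `C[N+:3](=[CH2:5])[C-:9](C=O)[CH:6]=[O:4]>>C[N:3]1[CH2:5][O:4][CH:6]=[C:9]1C=O`. The step drawn here, read from left to right, is a ring closure of an acyl azomethine ylide to a 4-oxazoline. What do you see on the left? N3 carries a methyl group and a formal plus charge, and it is double-bonded to C5, a methylene end. N3 is also bonded to C9, which has a formal minus charge and two formyl groups, and one of these is C6 with its O4. And on the right? A neutral molecule with a five-membered ring of three carbons, one nitrogen and one oxygen, with a formyl group on the ring. Which bond is new? C5-O4 forms and closes the ring. Which bonds are gone? No bond is lost outright: N3-C5 drops to a single bond, C6-O4 drops to a single bond, and C9-C6 rises to a double bond. One set of geometries, optimised at B3LYP-D3(BJ)/def2-SVP, serves both levels; all energies are electronic energies in the gas phase; by reaction energy is meant the difference between the reactant and the product, each at its lowest located minimum. This step's reaction energy reads 0.0 kcal/mol at B3LYP/def2-SVP and 0.5 kcal/mol at B3LYP-D3(BJ)/def2-SVP; the shift is +0.5 kcal/mol. Within the class, over 55 counted steps, the same change of level shifts the reaction energy by +1.0 kcal/mol in the median, by +0.4 kcal/mol to +1.7 kcal/mol in eight of ten; this step is among those counted and lies inside that span. For a further step of this class, its reaction energy at B3LYP/def2-SVP plus 1.0 kcal/mol stands for the one at B3LYP-D3(BJ)/def2-SVP; 0.7 kcal/mol is the margin (how far that span reaches from its median); the margin tells how well the one level can stand in for the other in this class, not how accurate either is; a margin of more than half the median (0.7 kcal/mol on 1.0 kcal/mol) leaves the sign of the shift settled in eight cases of ten and its size open between +0.4 kcal/mol and +1.7 kcal/mol: what carries over is which way, not how far. For this step the rule yields 0.0 kcal/mol plus 1.0 kcal/mol, that is 1.0 kcal/mol; at B3LYP-D3(BJ)/def2-SVP the calculation gives 0.5 kcal/mol, a gap of 0.5 kcal/mol, inside the margin; without the median shift the gap is the same, 0.5 kcal/mol. On the same geometries the more reliable ωB97M-V/def2-TZVP gives this step a reaction energy of -5.2 kcal/mol. In electronic energy the step is therefore downhill, not uphill.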